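`COc1cccc([C:9]2=[CH:3][CH2:7][C:2](=O)[O:6][C@H:1]2C)c1`

The ring of the reactant has six members: C9, C3, C7, C2, O6 and C1. C9 carries a phenyl ring with a methoxy group in the meta position and stands in a double bond to C3. C1 carries a methyl group and a hydrogen and lies between C9 and the ring oxygen O6. C7 is a methylene group next to the carbonyl carbon C2. The reaction as drawn is `COc1cccc([C:9]2=[CH:3][CH2:7][C:2](=O)[O:6][C@H:1]2C)c1>>COc1cccc(/[C:9]([CH:3]=[CH2:7])=[CH:1]\C)c1.O=[C:2]=[O:6]`. The step drawn here, read from left to right, is a retro-hetero-Diels-Alder loss of carbon dioxide from a 3,6-dihydro-2-pyranone to a diene.

Reading the two sides against each other, C7-C2 breaks and C1-O6 breaks, so the ring opens in two places and C2 leaves with O6 as carbon dioxide. O6-C2 rises to a double bond. C7-C3 and C9-C1 each rise to a double bond, and C3-C9 drops to a single bond.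

Two questions stay open. How high does the saddle point of this step lie above the reactant, and where do the separated diene and carbon dioxide lie relative to it? And how far does each answer differ from one level of theory to the next?

The saddle point and the minima on both sides were optimised at B3LYP-D3(BJ)/def2-SVP; each further level named below is a single point on those geometries. Here barriers are counted from the reactant at its lowest located minimum; unless something else is named they are given in electronic energy, in the gas phase, at B3LYP-D3(BJ)/def2-SVP. For the step itself the calculation arrives at a barrier in electronic energy above the reactant at its lowest located minimum at B3LYP-D3(BJ)/def2-SVP in the gas phase that comes to 37.2 kcal/mol. Across the whole step stands a reaction energy in electronic energy between the separate, relaxed molecules of the two sides at B3LYP-D3(BJ)/def2-SVP in the gas phase that comes to 4.6 kcal/mol.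

The next level shares its functional with the geometry's level and has another basis set. The saddle point now has a barrier in electronic energy above the reactant at its lowest located minimum at B3LYP-D3(BJ)/def2-TZVP//B3LYP-D3(BJ)/def2-SVP in the gas phase that comes to 33.9 kcal/mol. For the two sides, the same single points give a reaction energy in electronic energy between the separate, relaxed molecules of the two sides at B3LYP-D3(BJ)/def2-TZVP//B3LYP-D3(BJ)/def2-SVP in the gas phase that comes to -1.9 kcal/mol. In electronic energy in the gas phase, the change from B3LYP-D3(BJ)/def2-SVP to B3LYP-D3(BJ)/def2-TZVP//B3LYP-D3(BJ)/def2-SVP lowers the barrier, counted from the reactant at its lowest located minimum, by 3.3 kcal/mol.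

The level after that keeps the basis set of the geometry's level and changes the functional. Its single points give a barrier in electronic energy above the reactant at its lowest located minimum at ωB97X-D/def2-SVP//B3LYP-D3(BJ)/def2-SVP in the gas phase that comes to 44.6 kcal/mol. The two sides stand at a reaction energy in electronic energy between the separate, relaxed molecules of the two sides at ωB97X-D/def2-SVP//B3LYP-D3(BJ)/def2-SVP in the gas phase that comes to 8.0 kcal/mol. In electronic energy in the gas phase, the change from B3LYP-D3(BJ)/def2-SVP to ωB97X-D/def2-SVP//B3LYP-D3(BJ)/def2-SVP raises the barrier, counted from the reactant at its lowest located minimum, by 7.4 kcal/mol.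

The remaining level differs from the geometry's level in both functional and basis set. The saddle point here has a barrier in electronic energy above the reactant at its lowest located minimum at M06-2X/6-311+G(d,p)//B3LYP-D3(BJ)/def2-SVP in the gas phase that comes to 42.8 kcal/mol. For the two sides there is a reaction energy in electronic energy between the separate, relaxed molecules of the two sides at M06-2X/6-311+G(d,p)//B3LYP-D3(BJ)/def2-SVP in the gas phase that comes to 4.2 kcal/mol. In electronic energy in the gas phase, the change from B3LYP-D3(BJ)/def2-SVP to M06-2X/6-311+G(d,p)//B3LYP-D3(BJ)/def2-SVP raises the barrier, counted from the reactant at its lowest located minimum, by 5.6 kcal/mol.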